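`C[C:4]([CH3:7])=[C:3](C)[N-:2][N+:9]#[C:10]c1c(F)c(F)c(F)c(F)c1F`

The step starts at the reactant end from a nitrile imine whose N2 carries a vinyl group, and it is drawn as `C[C:4]([CH3:7])=[C:3](C)[N-:2][N+:9]#[C:10]c1c(F)c(F)c(F)c(F)c1F>>C[C:4](=[CH2:7])/[C:3](C)=[N:2]\[N:9]=[CH:10]\c1c(F)c(F)c(F)c(F)c1F`. The step drawn here, read from left to right, is a [1,6] shift of hydrogen from a methyl group, cis to the dipole on the far carbon of the vinyl group, to the nitrile carbon of an N-vinyl nitrile imine, giving an azine. This shift is one of two rival steps of this nitrile imine, and this calculation does not show it to beat the other, ring closure to a 4H-pyrazole.

In the reactant, the formal negative charge stands on N2 and the formal positive charge on N9. N9 is triply bonded to C10, and C10 bears the pentafluorophenyl ring. N2 is bonded to C3, C3 carries a methyl group and is double-bonded to C4, and C4 carries two methyl groups. One of these two, C7, holds H7. The chain C7, C4, C3, N2, N9, C10 links the carbon that gives up H7 to the carbon that takes it up.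

As drawn, H7-C7 breaks and H7-C10 forms. The rest of the chain is redrawn in the same step: C7-C4 rises to a double bond, C3-N2 rises to a double bond and C4-C3 drops to a single bond, while N9-C10 is triple on the left and double on the right. On the right, C7 is a methylene end on C4, C10 carries the former H7 and the ring, and the product shows no formal charges.

The bond orders are of Wiberg's kind, in the IAO basis. Here the level is B3LYP-D3(BJ)/def2-SVP in the gas phase, energies are told in electronic energy and a barrier is measured from the minimum at the reactant end of the path, save where something else is named. The atoms to look at on the path are H7, C7 and C10. In the calculation, 2% of the way along the stretch of the path in which the bonds change, the electronic energy at B3LYP-D3(BJ)/def2-SVP in the gas phase lies 9.8 kcal/mol above the minimum at the reactant end of the path; H7-C10 measures 2.01 Å (bond order 0.05), H7-C7 measures 1.11 Å (0.89).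

Where does the transition state for the passage of H7 from C7 to C10 lie? The transition state comes at 50% of the stretch of the path in which the bonds change. How high is the barrier to carrying H7 from C7 to C10? The calculation gives a 19.4 kcal/mol barrier at B3LYP-D3(BJ)/def2-SVP in the gas phase, in electronic energy, above the minimum at the reactant end of the path. Beside it stands a 22.4 kcal/mol barrier at ωB97M-V/def2-TZVP//B3LYP-D3(BJ)/def2-SVP in the gas phase, in electronic energy, above the minimum at the reactant end of the path. How far have the changes around H7 come at that transition state? Judged by how far the bond changes have come at the transition state, 45% on average (under 40% early, over 60% late), the transition state is central; the per cent of the stretch says where it lies on the way, which is another measure. The path runs in one stage.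

Beyond the transition state, the bonds to look at are again H7-C10 and H7-C7. 72% of the way along the stretch of the path in which the bonds change, the electronic energy at B3LYP-D3(BJ)/def2-SVP in the gas phase lies 10.0 kcal/mol above the minimum at the reactant end of the path; H7-C10 measures 1.12 Å (bond order 0.79), H7-C7 measures 1.72 Å (0.12). At 72% of that stretch the path is not yet at its end: the energy there lies 34.9 kcal/mol above the minimum at the product end of the path. The step comes out with a -24.9 kcal/mol reaction energy at B3LYP-D3(BJ)/def2-SVP in the gas phase, in electronic energy, between the minima at the two ends of the path.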